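`F[C:3]1=[CH:8][C@H:2]2O[C@@H:7]1[CH:1]=[CH:5]2>>F[C:3]#[CH:8].o1[cH:2][cH:5][cH:1][cH:7]1`

`C[Si](C)(C)C[C:3]1=[CH:8][C@H:2]2O[C@@H:7]1[CH:1]=[CH:5]2>>C[Si](C)(C)C[C:3]#[CH:8].o1[cH:2][cH:5][cH:1][cH:7]1`

Taken from left to right as drawn, the one reaction is a retro-Diels-Alder loss of an alkyne from a 7-oxanorbornadiene to a furan and so is the other.

Both the fluoro member and the (trimethylsilyl)methyl member have one bicyclic skeleton on the left-hand side, a six-membered carbon ring bridged by oxygen, and the same furan on the right-hand side. Beside that furan stands a second, separate molecule, an alkyne. Two bonds of the left-hand side are gone on the right-hand side: C2-C8 and C7-C3. No bond on the right-hand side joins two atoms that are unconnected on the left. The changes there lie in bonds between atoms already joined: C3-C8, a double bond on the left, is the triple bond of the alkyne; C2-C5 and C1-C7 each rise to a double bond in the furan, and C5-C1 drops to a single bond. The one group that differs stands on C3, an atom whose bonds change, on both sides of the reaction: on the ring carbon on the left, on an alkyne carbon on the right. In the fluoro member that group is a fluorine atom. In the (trimethylsilyl)methyl member a methylene carbon is attached to C3, with the silicon on that methylene carbon. The furan carries neither group.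

The reaction energies compared are electronic ones, from the single level B3LYP-D3(BJ)/def2-SVP; reactants and products keep their gas-phase structures, and the solvent model is applied to these in a single-point calculation; a reaction energy is, for both members, the difference between the separate, relaxed molecules of the two sides, left-hand side subtracted from right-hand side; reaction energies are ranked with their signs, the more negative being the lower, and not ranked at 1.0 kcal/mol or less apart.

In the gas phase, 23.4 kcal/mol is computed as the reaction energy of the fluoro member, 11.1 kcal/mol as that of the (trimethylsilyl)methyl member; the difference comes to 12.3 kcal/mol, and the lower value belongs to the (trimethylsilyl)methyl member.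

For the reaction energy in a conductor-like polarizable continuum model of acetonitrile the calculation returns 23.9 kcal/mol for the fluoro member and 10.1 kcal/mol for the (trimethylsilyl)methyl member: a difference of 13.8 kcal/mol, and the (trimethylsilyl)methyl member lies lower.

The difference, the (trimethylsilyl)methyl member's reaction energy less the fluoro member's, is itself a reaction energy: that of a formal exchange, the (trimethylsilyl)methyl member's reaction run forwards and the fluoro member's run backwards.

The shifts from the gas phase to the conductor-like model of acetonitrile are +0.5 kcal/mol (the fluoro member) and -1.0 kcal/mol (the (trimethylsilyl)methyl member); the difference between the two changes by 1.5 kcal/mol, from -12.3 kcal/mol to -13.8 kcal/mol.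

For 202 pairs from 157 reactions of the class, a pair's difference changes by a median of 0.4 kcal/mol, against 1.0 kcal/mol for a reaction energy alone, both as sizes; in eight pairs out of ten the change is 0.8 kcal/mol or less; of 108 pairs with a lower member in the gas phase, that member is still the lower in the conductor-like model of acetonitrile in 99, the other one in none, and the call is too close in 9; this pair is part of that count.

Given a further pair from this class, the difference in the gas phase serves as the estimate in the conductor-like model of acetonitrile, to within 0.8 kcal/mol eight times out of ten; of the 108 ranked pairs the ranking survives in 99; single reaction energies are shifted at least twice as much, 1.0 kcal/mol against 0.4 kcal/mol in the median; the accuracy of the continuum model is not what these counts test.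

This pair: a change of 1.5 kcal/mol in the difference, outside the 0.8 kcal/mol that covers eight pairs in ten; in the gas phase as in the conductor-like model of acetonitrile, the lower reaction energy belongs to the (trimethylsilyl)methyl member.

How often such an estimate holds was counted on some computed cases of the class; for further cases it may hold less often.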